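`C/[N:3]=[N+:6](\C)[N-:2]C1CC1.Cl[C:4]#[CH:8]>>C[N:3]1[N:6](C)[N:2](C2CC2)[CH:8]=[C:4]1Cl`

`C/[N:3]=[N+:6](\C)[N-:2]C(=O)C(F)(F)F.Cl[C:4]#[CH:8]>>C[N:3]1[N:6](C)[N:2](C(=O)C(F)(F)F)[CH:8]=[C:4]1Cl`

The two reactions shown share their class: either one, taken from left to right as drawn, is a 1,3-dipolar cycloaddition of an azimine to an alkyne.

Both reactions share the same alkyne and the same azimine frame. Each left-hand side holds two molecules: an open chain of three nitrogens, N3, N6 and N2, and the alkyne, with chlorine on C4 and hydrogen on C8. N3 and the middle atom N6 each carry a methyl group; N3-N6 is drawn as a double bond, N6 bears a formal positive charge and N2 a formal negative charge. Each right-hand side is one molecule, a ring of five atoms, N3, N6, N2, C8 and C4, drawn with no formal charges. Two bonds form, N3-C4 and N2-C8. No bond is gone outright: N3-N6 drops to a single bond, and C4-C8 drops from a triple to a double bond. The one group that differs stands on N2. The cyclopropyl member has a cyclopropyl ring there, attached through a ring carbon; the trifluoroacetyl member has a trifluoroacetyl group, attached through its carbonyl carbon. On the left-hand side this group is on the charged end of the nitrogen chain, an atom that gains a bond; on the right-hand side it is on that same atom, now a ring member bonded to C8 and N6, and the group lies outside the ring.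

One definition serves both members: right-hand side less left-hand side, taken between the separate, relaxed molecules of the two sides; lower means more negative or less positive, and a lower member is named only where the two differ by more than 1.0 kcal/mol; the structures of reactants and products were optimised once, at B3LYP-D3(BJ)/def2-SVP, and both levels use them; only the level changes; the reaction energies stay electronic and in the gas phase.

For the reaction energy at B3LYP-D3(BJ)/def2-SVP the calculation returns -61.2 kcal/mol for the cyclopropyl member and -69.6 kcal/mol for the trifluoroacetyl member; the two differ by 8.4 kcal/mol, with the trifluoroacetyl member the lower.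

The cyclopropyl member's reaction energy at B3LYP-D3(BJ)/def2-TZVP amounts to -53.5 kcal/mol, the trifluoroacetyl member's to -59.1 kcal/mol; the two differ by 5.6 kcal/mol, with the trifluoroacetyl member the lower.

The difference, the trifluoroacetyl member's reaction energy less the cyclopropyl member's, is what a formal exchange would cost or give: the trifluoroacetyl member's reaction forwards together with the cyclopropyl member's backwards.

Between B3LYP-D3(BJ)/def2-SVP and B3LYP-D3(BJ)/def2-TZVP the shifts in reaction energy are +7.7 kcal/mol for the cyclopropyl member, +10.5 kcal/mol for the trifluoroacetyl member; the difference was -8.4 kcal/mol and becomes -5.6 kcal/mol: a change of 2.8 kcal/mol.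

For 570 pairs from 377 reactions of the class, a reaction energy shifts by 9.5 kcal/mol in the median, a difference by 1.1 kcal/mol (sizes only); eight in ten differences change by 1.8 kcal/mol at most; a lower member is named at B3LYP-D3(BJ)/def2-SVP in 447 pairs; at B3LYP-D3(BJ)/def2-TZVP that member stays lower in 411, gives way in none, and the call is too close in 36; that count includes this pair.

For one more pair from the class, estimate the difference at B3LYP-D3(BJ)/def2-TZVP by the one at B3LYP-D3(BJ)/def2-SVP; eight times out of ten the two lie within 1.8 kcal/mol; the lower member stays the lower in 411 of 447 pairs that can be ranked; the 1.1 kcal/mol of a difference compares with 9.5 kcal/mol for a reaction energy on its own: at least double; agreement between the two settings is counted; the accuracy of either level is a separate matter.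

Held against that rule, this pair's difference changes by 2.8 kcal/mol, outside the rule's 1.8 kcal/mol; the ranking is the same both times: the trifluoroacetyl member lies lower at B3LYP-D3(BJ)/def2-SVP and at B3LYP-D3(BJ)/def2-TZVP.

How often such an estimate holds was counted on some computed cases of the class; for further cases it may hold less often.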